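Which groups sit on and next to the reacting atoms as drawn? The structures give the answer: `[CH:3]#[N+:5][O-:8].FC(F)(F)[CH:4]=[O:7]>>FC(F)(F)[C@@H:4]1[O:8][N:5]=[CH:3][O:7]1`. As drawn, from left to right, this step is a 1,3-dipolar cycloaddition of a nitrile oxide to a carbonyl group.

What does the nitrile oxide bring? In `[CH:3]#[N+:5][O-:8]` the atoms run in a chain from C3 through N5 to O8. C3 carries one hydrogen and a triple bond to N5. N5 stands in the middle with the formal positive charge, and O8 stands at the end with the formal negative charge. The carbon end of this molecule bears no substituent beyond that hydrogen.

What does the aldehyde bring? In `FC(F)(F)[CH:4]=[O:7]` C4 and O7 share the double bond of the carbonyl group. C4 also carries one hydrogen and the trifluoromethyl group, whose three fluorines stand on the carbon next to C4. O7 carries no further group.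

Which atoms meet? Two bonds form, both between carbon and oxygen. C3 of the nitrile oxide takes the carbonyl oxygen in the new bond C3-O7, and O8 takes the carbonyl carbon in the new bond O8-C4. In the same step C3-N5 drops to a double bond and O7-C4 drops to a single bond. At the transition state, C3, N5, O8, C4 and O7 form a ring of five atoms.

What is new in the product? The product `FC(F)(F)[C@@H:4]1[O:8][N:5]=[CH:3][O:7]1` has a five-membered ring with two oxygens, one nitrogen and two carbons, and it carries no formal charges. C3 now bears its hydrogen, O7 and a double bond to N5. C4 now bears its hydrogen, the trifluoromethyl group, O7 and O8, and it is drawn as a stereocentre.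

Electronic energies in the gas phase, barriers from the separated molecules; both levels on geometries from B3LYP-D3(BJ)/def2-SVP. At M06-2X/def2-TZVP this step's barrier is 12.5 kcal/mol, at ωB97M-V/def2-TZVP 10.3 kcal/mol: a move by -2.2 kcal/mol. Of its class 47 steps are computed alike: for them that move has a median of -3.3 kcal/mol, and eight of ten lie between -3.7 kcal/mol and -2.6 kcal/mol: this step lies over the upper end of that span. Add the class's median to a barrier at M06-2X/def2-TZVP: in eight of ten or more of these steps the sum lay within 0.7 kcal/mol of the barrier at ωB97M-V/def2-TZVP; on a next step of the class allow for as much. For this step the sum did not come within the allowance: 9.2 kcal/mol, 1.1 kcal/mol from its barrier at ωB97M-V/def2-TZVP; without the median added the miss is 2.2 kcal/mol; this step is one of the 47 steps counted.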